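A methoxy group and a methyl group on one partner, an ester group on the other: these are what the drawing places on or next to the reacting atoms of `CO[C:5](=[CH2:6])/[CH:1]=[CH:8]/C.CCOC(=O)[C:4]#[CH:2]>>CCOC(=O)[C:4]1=[CH:2][CH2:6][C:5](OC)=[CH:1][C@H:8]1C`.

The step drawn here, read from left to right, is a Diels-Alder reaction with an alkyne as the dienophile. Turning an acyl group about its bond to the alkyne carbon can give more than one saddle point, and only one of them is given here, so its barrier is not shown to be the lowest; in a check of twelve reactions of ester and ketone alkynes (b3lyp-d3bj with def2-svp, three starts each, one group turned) two or three were found, the next about as high as the lowest on ten.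

Where exactly do those groups stand? The diene is the carbon chain C6, C5, C1, C8, with double bonds C6-C5 and C1-C8. C6 is a methylene end, C5 carries the methoxy group, C1 carries one hydrogen, and C8 carries one hydrogen and the methyl group. The dienophile has its triple bond between C2 and C4: C2 carries one hydrogen, and C4 carries the ethyl ester group.

Which bonds are new, and which are gone? Two bonds form, C6-C2 and C8-C4. No bond is gone outright. C6-C5 and C1-C8 each drop to a single bond, C5-C1 rises to a double bond, and the triple bond C2-C4 drops to a double bond.

What do the two partners become? They become one molecule, a six-membered carbon ring that runs C4, C2, C6, C5, C1, C8. C8, now bonded to four different groups, is the stereocentre of the drawing.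

The comparison is of electronic energies in the gas phase; each reaction energy is taken between the separate, relaxed molecules of the two sides; the two levels differ in how the energy is computed, not in the structures: the geometries are those of B3LYP-D3(BJ)/def2-SVP. For this step the calculation gives a reaction energy of -63.2 kcal/mol at B3LYP/def2-SVP and of -71.6 kcal/mol at B3LYP-D3(BJ)/def2-SVP; that is a shift of -8.4 kcal/mol. For this class (393 counted steps), the shift has its median at -9.3 kcal/mol; -11.8 kcal/mol to -7.0 kcal/mol holds eight of ten; this step, one of those counted, lies inside that span. On a further step of the class, the estimate of the reaction energy at B3LYP-D3(BJ)/def2-SVP is the value at B3LYP/def2-SVP less 9.3 kcal/mol, with a margin of 2.5 kcal/mol, that span's farthest reach from its median; such a margin covers the move from one level to the other and says nothing of the error left at the second. Applied to this step, the rule turns -63.2 kcal/mol into -72.5 kcal/mol (less 9.3 kcal/mol); at B3LYP-D3(BJ)/def2-SVP the calculation gives -71.6 kcal/mol; the two values lie 0.9 kcal/mol apart, inside the margin; taken over unchanged, the value at B3LYP/def2-SVP would lie 8.4 kcal/mol from the one at B3LYP-D3(BJ)/def2-SVP.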